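Reading `[CH:8]#[N+:5][CH2-:6].COC(OC)[C:1]#[C:4]C>>COC(OC)[C:1]1=[C:4](C)[CH2:6][N:5]=[CH:8]1`, the bonds to make are C8-C1 and C6-C4, and the bond to take down is C1-C4, drawn triple on the left and double on the right. The step drawn here, read from left to right, is a 1,3-dipolar cycloaddition of a nitrile ylide to an alkyne.

Note to self: go through the atoms one at a time, and read the ring off the labels. The nitrile ylide is `[CH:8]#[N+:5][CH2-:6]`, a chain of three heavy atoms: C8, N5, C6. C8 is the terminal carbon, carries one hydrogen and is drawn triple-bonded to N5. N5 has the formal plus charge and bears no substituent. C6 is a methylene end with the formal minus charge, joined to N5 by a single bond. The two ends of that chain, C8 and C6, are the ylide's reacting carbons.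

The alkyne is `COC(OC)[C:1]#[C:4]C`, and C1 and C4 are its two triple-bonded carbons. Neither has a hydrogen. C1 bears a dimethoxymethyl group: one carbon with one hydrogen and two methoxy groups on it. C4 bears a methyl group. So the two alkyne carbons are different, and the drawing says which goes where.

The pairing as drawn: C8, the carbon with the hydrogen, meets C1, the carbon with the dimethoxymethyl group, and C8-C1 forms. C6, the methylene end, meets C4, the carbon with the methyl group, and C6-C4 forms.

The product is `COC(OC)[C:1]1=[C:4](C)[CH2:6][N:5]=[CH:8]1`. Walking round its ring gives C1, C4, C6, N5, C8 and back to C1: five ring atoms, all of them from the two reactants. C1-C4 is now the ring's carbon-carbon double bond, and N5 is doubly bonded to C8. N5-C6 is drawn single on both sides. C6 stays a methylene, now a ring member between C4 and N5. The formal charges of the ylide are gone from the drawing. The methyl group stays on C4, the dimethoxymethyl group stays on C1, and C8 keeps its hydrogen.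

At B3LYP-D3(BJ)/def2-SVP in the gas phase: electronic energies, counted from the complex of the two partners; a bond's progress is the share made of its change in Wiberg bond order between the path's two ends. The step has a barrier of 12.4 kcal/mol and a reaction energy of -87.9 kcal/mol. The saddle point in numbers: C8-C1 2.40 Å (bond order 0.20) and C6-C4 2.54 Å (bond order 0.19). There the two forming bonds have come 19% of their way on the mean; in its class, 94 steps computed alike, the median is 18% and eight of ten lie between 15% and 20%: this step lies at the upper edge of that span, within a point of its end. Of these steps the half with a reaction energy of -88.7 kcal/mol or under has its saddle points at a median of 17%, the other half at 19%: in this class the bonds have come less far at the saddle points of the more downhill steps; this step is of the less downhill half. Its class beside two others computed alike, in the order of their median reaction energies; each gives that median and the median of how far the bonds have come at the saddle points: this step's class, 94 steps: -88.7 kcal/mol, 18%; a retro-Diels-Alder loss of dinitrogen from a 3,6-dihydropyridazine to a diene, 337 steps: -31.5 kcal/mol, 39%; an electrocyclic ring opening of a cyclobutenone to a vinylketene, 701 steps: -1.1 kcal/mol, 59%. A next step of this step's class has 3 points to allow for around the class's median: eight of ten or more of its steps keep within that; less far the more downhill that next step is.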